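`c1csc([C:9]#[N+:4][O-:1])c1.C1CC1[C:2]#[CH:3]`

Notes to self, so that I can follow this one again later. Two bonds have to form, C9-C3 and O1-C2, and as drawn none breaks. The reaction as drawn: `c1csc([C:9]#[N+:4][O-:1])c1.C1CC1[C:2]#[CH:3]>>c1csc(-[c:9]2[n:4][o:1][c:2](C3CC3)[cH:3]2)c1`. As drawn, from left to right, this step is a 1,3-dipolar cycloaddition of a nitrile oxide to an alkyne.

Start with the partners. In `[O-:1][N+:4]#[C:9]c1cccs1`, C9 is triple-bonded to N4 and carries a carbon of the sulfur ring on its other side. N4 has the formal plus charge, and O1, bonded to N4, has the formal minus charge. In `[CH:3]#[C:2]C1CC1`, C2 and C3 are the two carbons of the triple bond. C2 carries the cyclopropyl group and C3 carries the terminal hydrogen.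

Now the connections in `c1csc(-[c:9]2[cH:3][c:2](C3CC3)[o:1][n:4]2)c1`. C9 is bonded to C3 and O1 is bonded to C2, so a ring of five atoms closes: C9, N4, O1, C2 and C3. C9 and N4 stay joined, and so do N4 and O1, and C2 and C3. The sulfur ring stays on C9, the cyclopropyl group stays on C2, right beside O1, and C3 keeps its hydrogen. The two charged atoms of the first partner both end up inside the new ring.

Two conventions to keep in mind for everything below. The bond orders are of Wiberg's kind, in the IAO basis. What follows is electronic energy at B3LYP-D3(BJ)/def2-SVP in the gas phase, with each barrier counted from the complex of the two partners, wherever nothing else is named.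

Take the two pairs of atoms that have to meet, C9 with C3 and O1 with C2. How far apart are they at the start of the stretch, and what is the energy there? 1% into the stretch of the path in which the bonds change, the electronic energy at B3LYP-D3(BJ)/def2-SVP in the gas phase stands at 12.2 kcal/mol above the complex of the two partners; C9-C3 is 2.48 Å long (bond order 0.07), O1-C2 is 2.59 Å long (0.05).

Where does the transition state lie on that stretch? The transition state is reached at 21% of the stretch of the path in which the bonds change. How high is it? The calculation gives a barrier of 16.4 kcal/mol above the complex of the two partners, in electronic energy at B3LYP-D3(BJ)/def2-SVP in the gas phase. Beside that stands a barrier of 18.9 kcal/mol above the complex of the two partners, in electronic energy at ωB97M-V/def2-TZVP//B3LYP-D3(BJ)/def2-SVP in the gas phase. Is this transition state early or late? Early or late is judged here by the bond orders: on average the two forming bonds have come 18% of their way at the transition state (early under 40%, late over 60%), which makes it early; the place on the way, in per cent of the stretch, is a second measure. The path has a single stage.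

Back to C9 with C3 and O1 with C2, to see where these atoms stand next. 25% into the stretch of the path in which the bonds change, the electronic energy at B3LYP-D3(BJ)/def2-SVP in the gas phase stands at 16.2 kcal/mol above the complex of the two partners; C9-C3 is 2.15 Å long (bond order 0.32), O1-C2 is 2.38 Å long (0.20). From the point at 25% of that stretch the energy has 91.5 kcal/mol yet to fall to the minimum at the product end of the path. The calculation puts the whole step at a reaction energy of -75.3 kcal/mol between the minima at the two ends of the path, in electronic energy at B3LYP-D3(BJ)/def2-SVP in the gas phase.

Do C9-C3 and O1-C2 change together or one after the other? C9-C3 reaches half of its change at 40% of the stretch of the path in which the bonds change, and O1-C2 reaches half of its change at 59% of that stretch. Along the path O1-C2 lags behind C9-C3.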